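What changes in this molecule from left to right, and how high is the barrier of the step?

Let us begin with the groups drawn at the reacting atoms: `c1ccc(OC[CH2:7][N+:8]#[C-:5])cc1>>c1ccc(OC[CH2:7][C:5]#[N:8])cc1`.

As drawn, from left to right, this step is a rearrangement of an isocyanide to a nitrile.

Start at the left-hand structure and read along it. A benzene ring of six carbons carries an oxygen atom, and that oxygen carries a chain of two methylene groups. The unlabelled methylene carbon stands next to the oxygen, and the second methylene carbon is C7. C7 has four neighbours: that unlabelled carbon, two hydrogens and N8. Between the oxygen and C7 lies one carbon, so the oxygen is attached to none of the reacting atoms. N8 carries a formal positive charge and is joined by a triple bond to C5. C5 ends the chain, carries a formal negative charge and has N8 as its sole neighbour. The three labelled atoms are therefore a methylene carbon and the two atoms of the isocyanide group.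

Two bonds change, and both concern C7. C7-N8 breaks, and C7-C5 forms, in the same step. The carbon-nitrogen triple bond is drawn on both sides of the arrow. The benzene ring, the oxygen and the unlabelled methylene group are also drawn alike on both sides.

The new bond in the product joins C7 to C5. C5 now bears C7 and N8, N8 ends the chain as the nitrogen of a cyano group, and both atoms are drawn uncharged.

Counted from the reactant at its lowest located minimum; in this class one molecule passes through the saddle point; all at B3LYP-D3(BJ)/def2-SVP in the gas phase, the geometries and harmonic frequencies too.

The energy that vibrations keep at absolute zero, the zero-point energy, differs between starting point and saddle point: that difference is added.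

43.9 kcal/mol in electronic energy, 42.2 kcal/mol with zero-point energy: a correction of -1.7 kcal/mol.

192 reactions counted for the class: a median correction of -1.6 kcal/mol, four in five between -1.8 kcal/mol and -1.6 kcal/mol.

A margin of 0.2 kcal/mol around the electronic barrier less 1.6 kcal/mol took in at least four in five of these reactions: keep it for a further reaction.

Here: 43.9 kcal/mol less 1.6 kcal/mol leaves 42.3 kcal/mol, against 42.2 kcal/mol computed: 0.1 kcal/mol apart, inside the margin.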